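A: Start with what is drawn. The hydroxy member is `C/[N:4]=[C:8](\O)[C:7](C)=[CH2:6]`, the amino member `C/[N:4]=[C:8](\N)[C:7](C)=[CH2:6]`. N4 bears a methyl group, C7 bears a methyl group, C6 is a bare methylene end, and C8 bears the group that varies.

B: Which bonds have to change?

A: C6-N4 forms, and that puts the four reacting atoms into a ring of four. C7-C6 drops to a single bond, C8-C7 rises to a double bond, and C8-N4 drops to a single bond. For the hydroxy member the whole step is `C/[N:4]=[C:8](\O)[C:7](C)=[CH2:6]>>C[N:4]1[CH2:6][C:7](C)=[C:8]1O`.

B: Then C8 takes no part in the new bond, but it sits on two of the bonds that are reordered. What would one say from the structures alone?

A: The forecaster reasoned that the varied group is conjugated with the double bond to N4 in the reactant. It reasoned that a nitrogen lone pair would delocalize into that double bond more strongly than an oxygen lone pair. The amino reactant was therefore expected to be the better stabilized of the two. The forecaster argued that this stabilization would be lost on the way up, before the new double bond could take it over. The member with more to lose should then have the harder climb. The forecaster also thought that the hydroxy group, being the smaller one, would find room more easily at the transition state. It judged that the difference should stay small.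

B: Before any energy, name the convention.

A: For all that comes next, the level is ωB97M-V/def2-TZVP//B3LYP-D3(BJ)/def2-SVP in the gas phase and the energies are given in electronic energy, unless something else is named; a barrier is counted from the minimum at the reactant end of the path. On the difference between the two barriers, the calculation gives that the barrier in electronic energy above the minimum at the reactant end of the path at ωB97M-V/def2-TZVP//B3LYP-D3(BJ)/def2-SVP in the gas phase of the hydroxy member lies 2.3 kcal/mol above that of the amino member.

B: And which member that leaves underneath?

A: On that, the blind forecast that the hydroxy member would have the lower barrier does not hold: the barrier in electronic energy above the minimum at the reactant end of the path at ωB97M-V/def2-TZVP//B3LYP-D3(BJ)/def2-SVP in the gas phase for the amino member, 49.3 kcal/mol, is lower than that for the hydroxy member, 51.6 kcal/mol.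

B: And the size of the gap?

A: There, the blind forecast of 2.0 kcal/mol for the gap by which the hydroxy member would lie below the other, both barriers taken in electronic energy above the minimum at the reactant end of the path at ωB97M-V/def2-TZVP//B3LYP-D3(BJ)/def2-SVP in the gas phase, came out 4.3 kcal/mol too large.

B: Now the transition states. What do charges mean here?

A: In what follows, by bond order is meant the Wiberg bond order in the IAO basis, by charge the IAO charge, at B3LYP-D3(BJ)/def2-SVP. The calculation finds that the two members are about the same in the C6-N4 distance, the charge on C6 and the charge on N4, all at the transition state. As for the place on the path, the transition state is central in both members.

B: Where does the step end in each case?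

A: According to the calculation, the reaction energy in electronic energy between the minima at the two ends of the path at ωB97M-V/def2-TZVP//B3LYP-D3(BJ)/def2-SVP in the gas phase for the hydroxy member, 21.1 kcal/mol, is higher than that for the amino member, 19.3 kcal/mol.

B: And the two barriers at the level of the geometries?

A: For one member the calculation gives a 50.6 kcal/mol barrier in electronic energy above the minimum at the reactant end of the path at B3LYP-D3(BJ)/def2-SVP in the gas phase for the hydroxy member. For its partner it gives a 47.7 kcal/mol barrier in electronic energy above the minimum at the reactant end of the path at B3LYP-D3(BJ)/def2-SVP in the gas phase for the amino member.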